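The bonds to be made and broken carry their atom labels in the reaction as drawn: `C/[N+:3]([CH2-:7])=[CH:2]\[C:4](C)=O.C[C:5]#[CH:8]>>C[N:3]1[CH2:7][C:5](C)=[CH:8][C@@H:2]1[C:4](C)=O`. The step drawn here, read from left to right, is a 1,3-dipolar cycloaddition of an azomethine ylide to an alkyne. Two bonds have to be made, C2-C8 and C7-C5, and the drawing has none that breaks. In the ylide, N3 carries a formal positive charge, a methyl group and a double bond to C2, while its remaining neighbour, the methylene end C7, carries a formal negative charge. C2 bears one hydrogen and an acetyl group, attached through the carbonyl carbon C4. The alkyne is propyne, with a methyl group on C5 and a hydrogen on C8. The new bond C2-C8 joins the acetyl-bearing carbon to the hydrogen-bearing alkyne carbon, and the new bond C7-C5 joins the methylene end to the methyl-bearing alkyne carbon. The triple bond C8-C5 is drawn double in the product. N3, C7, C5, C8 and C2 make up a five-membered ring in which no atom has a formal charge and the bond from N3 to C2 is drawn single. C2 is a stereocentre in the product, drawn with one defined configuration. As its zero a barrier has the separated molecules; all barriers rest on electronic energies from B3LYP-D3(BJ)/def2-SVP; no structure was relaxed in a solvent model: each such model acts on the gas-phase geometries as they are. This step has a barrier of 4.2 kcal/mol in the gas phase and one of 7.0 kcal/mol in a conductor-like polarizable continuum model of acetonitrile; that makes a shift of +2.8 kcal/mol. In the class as counted, 142 steps, the shifts centre on a median of +2.6 kcal/mol, with eight of ten inside +1.8 kcal/mol to +3.2 kcal/mol; this step is one of the counted; it lies within that span. For a further step that belongs to this class, its barrier in the gas phase plus 2.6 kcal/mol stands for the one in the conductor-like model of acetonitrile; the margin that goes with the estimate is 0.8 kcal/mol, the farthest that the span runs from its median; such a margin leaves the continuum model's own error aside. This step's barrier by the rule is 4.2 kcal/mol plus 2.6 kcal/mol, which is 6.8 kcal/mol, and the calculation in the conductor-like model of acetonitrile has 7.0 kcal/mol, so that 0.2 kcal/mol lies between the two, inside the margin; with nothing added the gap would be 2.8 kcal/mol.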